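Two substituents stand on the reacting atoms in `C/[CH:3]=[CH:8]/[CH:1]=[CH2:9].Fc1ccccc1C[CH:7]=[O:6]>>C[C@H:3]1[CH:8]=[CH:1][CH2:9][O:6][C@H:7]1Cc1ccccc1F`: a methyl group on C3, at one end of the diene, and a fluorobenzyl group on the aldehyde carbon C7. C9, the other end of the diene, carries hydrogens alone, and O6 is the carbonyl oxygen. The new bonds C3-C7 and C9-O6 form and close a ring of six atoms. C8-C1 rises to a double bond, and C3-C8, C1-C9 and C7-O6 each drop to a single bond. The step drawn here, read from left to right, is a hetero-Diels-Alder reaction of a diene with a heterodienophile. The transition state is endo.

The forecaster reasoned that an aldehyde with no electron-withdrawing group directly on its carbonyl is a poor dienophile. It expected a strong unactivated carbonyl pi bond and a weakly donating diene to give a barrier above that of an all-carbon cycloaddition with an activated partner. The forecaster reasoned that trading two pi bonds for two sigma bonds should be clearly downhill. It expected the step to be less downhill than an all-carbon cycloaddition because the carbonyl pi bond should cost more to break.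

Turning to energies, what follows is electronic energy at ωB97M-V/def2-TZVP on geometries from B3LYP-D3(BJ)/def2-SVP in the gas phase, with each barrier counted from the separated molecules, wherever nothing else is named. The calculation gives a barrier that comes to 25.9 kcal/mol in electronic energy above the separated molecules at ωB97M-V/def2-TZVP//B3LYP-D3(BJ)/def2-SVP in the gas phase. On the height of this saddle point, the blind forecast of 31.0 kcal/mol for the barrier in electronic energy above the separated molecules at ωB97M-V/def2-TZVP//B3LYP-D3(BJ)/def2-SVP in the gas phase proved 5.1 kcal/mol too high.

The same saddle point carries other numbers in other kinds of energy. With the zero-point term the step has a barrier that comes to 28.3 kcal/mol in electronic energy with zero-point energy above the separated molecules at ωB97M-V/def2-TZVP//B3LYP-D3(BJ)/def2-SVP in the gas phase. At B3LYP-D3(BJ)/def2-SVP in the gas phase, electronic energy with zero-point energy in place of electronic energy raises the barrier, counted from the separated molecules, by 2.4 kcal/mol. The enthalpy of activation is the difference in enthalpy between the saddle point and the separated molecules. That quantity appears here as a barrier that comes to 27.3 kcal/mol in enthalpy above the separated molecules at ωB97M-V/def2-TZVP//B3LYP-D3(BJ)/def2-SVP in the gas phase. At B3LYP-D3(BJ)/def2-SVP in the gas phase, enthalpy in place of electronic energy raises the barrier, counted from the separated molecules, by 1.4 kcal/mol. The free-energy treatment gives a barrier that comes to 41.5 kcal/mol in free energy (harmonic, 1 atm) above the separated molecules at ωB97M-V/def2-TZVP//B3LYP-D3(BJ)/def2-SVP in the gas phase. With the low modes after Grimme the step has a barrier that comes to 42.5 kcal/mol in free energy (low modes after Grimme, 1 atm) above the separated molecules at ωB97M-V/def2-TZVP//B3LYP-D3(BJ)/def2-SVP in the gas phase. The other standard state brings a barrier that comes to 39.6 kcal/mol in free energy (harmonic, 1 M) above the separated molecules at ωB97M-V/def2-TZVP//B3LYP-D3(BJ)/def2-SVP in the gas phase and a barrier that comes to 40.6 kcal/mol in free energy (low modes after Grimme, 1 M) above the separated molecules at ωB97M-V/def2-TZVP//B3LYP-D3(BJ)/def2-SVP in the gas phase.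

The comparison of levels keeps the geometries fixed. On the geometries optimised at B3LYP-D3(BJ)/def2-SVP, the saddle point's and those of the minima on both sides, the barrier in electronic energy above the separated molecules in the gas phase comes to 20.4 kcal/mol at B3LYP-D3(BJ)/def2-SVP, 24.2 kcal/mol at M06-2X/6-311+G(d,p), 25.4 kcal/mol at ωB97X-D/6-311+G(d,p) and 25.9 kcal/mol at ωB97M-V/def2-TZVP. Set against B3LYP-D3(BJ)/def2-SVP, M06-2X/6-311+G(d,p)//B3LYP-D3(BJ)/def2-SVP raises the barrier, counted from the separated molecules, by 3.8 kcal/mol; both barriers are in electronic energy in the gas phase. Set against B3LYP-D3(BJ)/def2-SVP, ωB97X-D/6-311+G(d,p)//B3LYP-D3(BJ)/def2-SVP raises the barrier, counted from the separated molecules, by 5.0 kcal/mol; both barriers are in electronic energy in the gas phase.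

Continuum media come last. The barrier, counted from the separated molecules, rises by 1.3 kcal/mol on the way from the gas phase into a conductor-like polarizable continuum model of toluene, at B3LYP-D3(BJ)/def2-SVP, in electronic energy. The barrier, counted from the separated molecules, rises by 1.5 kcal/mol on the way from the gas phase into the SMD (solvation model based on density) continuum model of toluene, at B3LYP-D3(BJ)/def2-SVP, in electronic energy. The barrier, counted from the separated molecules, rises by 2.4 kcal/mol on the way from the gas phase into a conductor-like polarizable continuum model of acetonitrile, at B3LYP-D3(BJ)/def2-SVP, in electronic energy. The barrier, counted from the separated molecules, rises by 2.5 kcal/mol on the way from the gas phase into the SMD (solvation model based on density) continuum model of acetonitrile, at B3LYP-D3(BJ)/def2-SVP, in electronic energy.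

The step leads to `C[C@H]1C=CCO[C@H]1Cc1ccccc1F`. The path closes with a -22.7 kcal/mol reaction energy in electronic energy between the minima at the two ends of the path at ωB97M-V/def2-TZVP//B3LYP-D3(BJ)/def2-SVP in the gas phase. The geometry's own level yields a -20.0 kcal/mol reaction energy in electronic energy between the minima at the two ends of the path at B3LYP-D3(BJ)/def2-SVP in the gas phase. The separate molecules show a -26.7 kcal/mol reaction energy in electronic energy between the separate, relaxed molecules of the two sides at ωB97M-V/def2-TZVP//B3LYP-D3(BJ)/def2-SVP in the gas phase. The blind forecast of -20.0 kcal/mol for the reaction energy in electronic energy between the separate, relaxed molecules of the two sides at ωB97M-V/def2-TZVP//B3LYP-D3(BJ)/def2-SVP in the gas phase proved 6.7 kcal/mol too high.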